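`[CH2:8]1[CH2:4][C@H:1]([C:5](N2CCOCC2)=O)[CH2:3][CH2:2][C@H:6]1[NH:7]c1nccc(-n2c3ccccc3nn2)n1`

I start with the ring that moves: C1-C4-C8-C6-C2-C3. Here is the whole molecule.

`[CH2:8]1[CH2:4][C@H:1]([C:5](N2CCOCC2)=O)[CH2:3][CH2:2][C@H:6]1[NH:7]c1nccc(-n2c3ccccc3nn2)n1`

I trace what hangs on that ring. C1 carries C5, the amide carbon with its morpholine. C6 carries N7, the amino nitrogen on the pyrimidine. The benzotriazole sits on the far side of that pyrimidine. C1 and C6 face each other across the ring. What happens here is a cyclohexane ring passing out of its chair. In the chair, C5 on C1 is equatorial and N7 on C6 is equatorial. The neural network potential OrbMol v2 supplied structures and energies. I set the forecast down first, made from the drawing alone.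

The forecaster read C1 and C6 as para partners in a trans arrangement, the most comfortable chair on offer, with no axial crowding to relieve. Leaving it, the forecaster reasoned, had to cost about the full price of the parent ring, both at the transition state and in the boat-like form. The substituents seemed to add only a little: a trans pair, the forecaster mistakenly thought, could sit pseudo-equatorial at both carbons in the boat-like form (only a cis pair can, though a trans pair can be isoclinal at both), clear of any flagpole site, while torsions around C1 and C6 squeezed towards eclipsing added a small penalty near the top of the climb. The amide and the aminopyrimidine could rotate out of the way, and the benzotriazole and morpholine ends lay far from the ring. With the two groups on opposite faces, the hydrogen on N7 could not easily reach the carbonyl oxygen, so no internal hydrogen bond was counted on for the end form. The forecaster therefore placed the end point near the parent value and the barrier a little above it.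

Now I turn to the calculation. I follow the path first. The ring begins as a chair and ends as a boat-like form. The total pucker of the ring reads 0.58 Å at the saddle point, against 0.58 Å in the chair and 0.71 Å in the boat-like form. Then I read the energies. The zero is the first minimum, with gas-phase electronic energy. I climb from the chair and pay a barrier of 7.0 kcal/mol. The barrier belongs to a single initial conformer. I hold the forecast beside that result. The forecast of 10.8 kcal/mol for the barrier turned out 3.8 kcal/mol too high. Next I look at where the path ends. The second minimum sits 4.8 kcal/mol above the first. For end minus start the forecast came to 5.6 kcal/mol, 0.8 kcal/mol too high. The potential was fitted to ωB97M-V with def2-TZVPD. I also write down 2.2 kcal/mol for the reverse step. This is the first leg of a ring inversion; the way on to the other chair was not computed.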